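Start with what sits where on the two partners, the way I do with any sketch before setting up a reaction. The first partner is `c1ccc([CH:9]=[N+:4]=[N-:5])cc1`. Its carbon C9 carries a phenyl ring and one hydrogen, and from C9 the chain runs on to N4 and ends at N5, which has nothing else attached. The second partner is `FC(F)(F)OC[C:2]#[CH:1]`, a terminal alkyne. C1 bears a single hydrogen, while C2 carries a methylene group that leads through oxygen to a trifluoromethyl group. Either end of the diazo chain can meet either end of the triple bond, and that is the whole fork.

One way of lining up the partners is drawn as `c1ccc([CH:9]=[N+:4]=[N-:5])cc1.FC(F)(F)OC[C:2]#[CH:1]>>FC(F)(F)OC[C:2]1=[CH:1][C@@H:9](c2ccccc2)[N:4]=[N:5]1`. Here C9-C1 forms and N5-C2 forms, and the carbon with the side arm ends up bonded to nitrogen. This is the substituted carbon at nitrogen path. The other way is `c1ccc([CH:9]=[N+:4]=[N-:5])cc1.FC(F)(F)OC[C:2]#[CH:1]>>FC(F)(F)OC[C:2]1=[CH:1][N:5]=[N:4][C@@H:9]1c1ccccc1`. Here C9-C2 forms and N5-C1 forms, and the carbon with the side arm ends up bonded to C9. This is the substituted carbon at carbon path, and its product puts the phenyl ring and the side arm on neighbouring ring atoms. Both products are rings of five atoms, built from C9, N4, N5 and the two alkyne carbons, and in both C9-N4 drops to a single bond and C1-C2 drops from a triple to a double bond.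

From the structures one would expect C9 to be the nucleophilic end of the diazo chain. The forecaster reasoned that the trifluoromethoxymethyl group would pull density from C2 and make C1 the better partner for C9. N5 should then suit the substituted carbon C2. The forecaster expected that the phenyl-bearing C9 would prefer to approach the unsubstituted carbon C1. Both effects should point toward C9 bonding to C1 and N5 bonding to C2. The forecaster expected that the substituted carbon at nitrogen path would have the lower barrier.

The level is ωB97M-V/def2-TZVP//B3LYP-D3(BJ)/def2-SVP in the gas phase, the energies are given in electronic energy and a barrier is counted from the separated molecules, unless something else is named. The blind forecast that the substituted carbon at nitrogen path would have the lower barrier does not hold: the barrier in electronic energy above the separated molecules at ωB97M-V/def2-TZVP//B3LYP-D3(BJ)/def2-SVP in the gas phase on the substituted carbon at carbon path, 12.2 kcal/mol, and that on the substituted carbon at nitrogen path, 12.9 kcal/mol, are about the same.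

Put as a single gap, the barrier in electronic energy above the separated molecules at ωB97M-V/def2-TZVP//B3LYP-D3(BJ)/def2-SVP in the gas phase of the substituted carbon at nitrogen path and that of the substituted carbon at carbon path lie 0.7 kcal/mol apart, which counts as about the same. The substituted carbon at carbon path and the substituted carbon at nitrogen path lie too close to name a winner.

That leaves the two saddle points themselves to look at, beginning with the new bonds. By bond order is meant the Wiberg bond order in the IAO basis, by charge the IAO charge, at B3LYP-D3(BJ)/def2-SVP. In each path the reacting atoms at the transition state form a ring of five atoms. The optimised structure of the substituted carbon at nitrogen path has 2.20 Å for C9-C1 and 2.35 Å for N5-C2 at the transition state of the substituted carbon at nitrogen path. Its counterpart on the other path has 2.25 Å for C9-C2 and 2.26 Å for N5-C1 at the transition state of the substituted carbon at carbon path. As for the position along the path, the transition state is early in both paths.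

Next come the charges, starting on the diazo side, where the two paths are about the same in the charge on C9 and the charge on N5, all at the transition state. The alkyne carbons are the atoms that swap partners between the two paths, so they are the ones to compare. The substituted carbon at nitrogen path shows C1 with a charge of -0.22 e at the transition state of the substituted carbon at nitrogen path and C2 with a charge of -0.08 e. The substituted carbon at carbon path shows C1 with a charge of -0.22 e at the transition state of the substituted carbon at carbon path and C2 with a charge of -0.09 e.

Now to the far side of the saddle points, the two finished rings. There, the reaction energy in electronic energy between the separate, relaxed molecules of the two sides at ωB97M-V/def2-TZVP//B3LYP-D3(BJ)/def2-SVP in the gas phase on the substituted carbon at carbon path, -55.6 kcal/mol, and that on the substituted carbon at nitrogen path, -55.5 kcal/mol, are about the same.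

One more reading comes from the same two saddle points, with the method that produced their geometries: the barrier in electronic energy above the separated molecules at B3LYP-D3(BJ)/def2-SVP in the gas phase on the substituted carbon at carbon path, 7.9 kcal/mol, is lower than that on the substituted carbon at nitrogen path, 9.6 kcal/mol.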